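`C[C:8]1=[C:5](c2ncco2)[CH2:1][C:4](=[O:3])[CH2:9]1>>C[C:8]([C:5](c1ncco1)=[CH2:1])=[CH2:9].[C-:4]#[O+:3]`

`C[C:8]1=[C:5](c2ccncc2)[CH2:1][C:4](=[O:3])[CH2:9]1>>C[C:8]([C:5](c1ccncc1)=[CH2:1])=[CH2:9].[C-:4]#[O+:3]`

Taken from left to right as drawn, the one reaction is a cheletropic loss of carbon monoxide from a cyclic ketone to a diene and so is the other.

The oxazol-2-yl member and the 4-pyridyl member share one skeleton and one set of bond changes. On the left-hand side of each stands a single molecule, a ketone built on a five-membered carbon ring with one double bond in the ring. C4 is the carbonyl carbon and carries O3. The methylene carbons C1 and C9 flank it. C5 and C8 are the doubly bonded ring carbons, and C8 carries a methyl group. On the right-hand side of each stand two molecules: carbon monoxide, made up of C4 and O3, and an open-chain diene. C1-C4 breaks, and C9-C4 breaks. C1-C5 rises to a double bond, and C8-C9 rises to a double bond. C5-C8 drops to a single bond, and C4-O3 rises to a triple bond. The one group that is changed stands on C5: an oxazol-2-yl ring in the one member, a 4-pyridyl ring in the other. On each side it sits directly on C5, itself an atom whose bonds change. On the left-hand side, C1 separates C5 from C4.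

Right-hand side less left-hand side, taken between the separate, relaxed molecules of the two sides: that is either member's reaction energy; what is compared throughout is the electronic reaction energy at B3LYP-D3(BJ)/def2-SVP; in the solvent model no structure is relaxed again: reactants and products stand as optimised in the gas phase; two reaction energies within 1.0 kcal/mol of each other are too close to call; otherwise the more negative one is named as the lower.

The oxazol-2-yl member has a reaction energy of 35.8 kcal/mol in the gas phase, the 4-pyridyl member one of 32.7 kcal/mol: a difference of 3.1 kcal/mol, and the 4-pyridyl member lies lower.

In a conductor-like polarizable continuum model of acetonitrile the reaction energy of the oxazol-2-yl member is 38.3 kcal/mol and that of the 4-pyridyl member 35.7 kcal/mol: the 4-pyridyl member is lower in reaction energy by 2.6 kcal/mol.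

The difference, the 4-pyridyl member's reaction energy less the oxazol-2-yl member's, is what a formal exchange would cost or give: the 4-pyridyl member's reaction forwards together with the oxazol-2-yl member's backwards.

The oxazol-2-yl member's reaction energy shifts by +2.5 kcal/mol between the gas phase and the conductor-like model of acetonitrile; the 4-pyridyl member's shifts by +3.0 kcal/mol; the difference reads -3.1 kcal/mol in the gas phase and -2.6 kcal/mol in the conductor-like model of acetonitrile and so changes by 0.5 kcal/mol.

In this class, where 320 pairs of 264 reactions are counted, the median shift of a reaction energy is 2.3 kcal/mol in size, the median change of a difference 0.4 kcal/mol; eight in ten differences change by 0.9 kcal/mol or less; 192 pairs can be ranked in the gas phase, and in the conductor-like model of acetonitrile the ranking is unchanged in 175, reversed in none and lost, as too close, in 17; this pair is part of that count.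

If the pair is a new one of this class, carry the difference in the gas phase over unchanged; eight times out of ten the difference in the conductor-like model of acetonitrile lies within 0.9 kcal/mol of that; in 175 of the 192 ranked pairs the lower member stays the same; single reaction energies are shifted at least twice as much, 2.3 kcal/mol against 0.4 kcal/mol in the median; the accuracy of the continuum model is not what these counts test.

For this pair the rule is off by 0.5 kcal/mol, a miss within the 0.9 kcal/mol that covers eight pairs in ten; in the gas phase as in the conductor-like model of acetonitrile, the lower reaction energy belongs to the 4-pyridyl member.

How often such an estimate holds was counted on some computed cases of the class; for further cases it may hold less often.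

On the same geometries the more reliable ωB97M-V/def2-TZVP gives gas-phase reaction energies of +29.1 kcal/mol for the oxazol-2-yl member and +26.6 kcal/mol for the 4-pyridyl member.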